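As drawn in `COC[N:6]=[N+:3]=[N-:4].COCC[C:9]#[CH:2]>>COCC[c:9]1[n:4][n:3][n:6](COC)[cH:2]1`, a methoxymethyl group sits on N6 of the azide, with its methylene carbon bonded directly to that nitrogen. N6 is the substituted end of the chain N6, N3, N4; N3 stands in the middle with the formal positive charge, and N4 is the unsubstituted end with the formal negative charge. The other molecule is a terminal alkyne. Its triple bond runs between C2, which carries a hydrogen, and C9, which carries a two-carbon chain ending in a methoxy group; a methylene carbon of that chain stands directly on C9. The two molecules unite into a single product. At one end of the azide, N6 bonds to the alkyne's terminal carbon as N6-C2 forms. At the other end, N4 bonds to the substituted alkyne carbon as N4-C9 forms. No bond is drawn as breaking. The product holds a new five-membered ring of three nitrogens and two carbons, in which N6 now bears C2 and C9 now bears N4.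

37 reactions that we have computed ourselves make up a card (the numbers of one class's reactions, counted together) of this reaction's class: each is, as drawn, a 1,3-dipolar cycloaddition of an azide to an alkyne; they all pair an azide with a terminal alkyne; for each the path counted is the one that bonds the substituted carbon of the alkyne to the terminal nitrogen of the azide. What changes across the card's reactions: the group on the azide's nitrogen and the group on the methylene carbon beside a terminal triple bond; apart from that they are drawn alike. The level is ωB97M-V/def2-TZVP//B3LYP-D3(BJ)/def2-SVP in the gas phase, the energies are electronic, and a barrier counts from the separated molecules. On the card the middle eight tenths of the barriers run from 17.6 kcal/mol to 20.5 kcal/mol, around a median of 19.4 kcal/mol. For a member left out, the estimate by the others' median lies 0.8 kcal/mol from its calculated barrier on the mean; it comes within two kcal/mol for 89% of the members. Estimated from the other members alone, this reaction's barrier is 19.4 kcal/mol. For this reaction the calculation gives a barrier of 20.8 kcal/mol. That lies over the upper end of the span of the card's middle eight tenths. The estimate missed by 1.4 kcal/mol, too low; that is larger than the card's mean error of 0.8 kcal/mol. At the saddle point, N6-C2 spans 2.15 Å to 2.21 Å over the card's middle eight tenths, is estimated at 2.18 Å and calculated at 2.18 Å; N4-C9 spans 2.17 Å to 2.24 Å over the card's middle eight tenths, is estimated at 2.20 Å and calculated at 2.19 Å. The two forming bonds are equally long to within 0.03 Å, in the estimate and in the calculation.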